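`N[C:7](N)([NH2:5])[C@H:3](N)[OH:9]`

C3-N5 and C7-O9 have to form, and C3-O9 and C7-N5 have to break, in `N[C:7](N)([NH2:5])[C@H:3](N)[OH:9]>>N[C:7](N)([OH:9])[CH:3](N)[NH2:5]`. The bonds that change in this step: a carbon-nitrogen bond forms, a carbon-oxygen bond forms, a carbon-nitrogen bond breaks and a carbon-oxygen bond breaks; the members of its class, steps that start from one molecule, drawn from two public data sets and recomputed here, share this pattern. Of a structure only the changing bonds, and which of them have an atom in common, decide on membership; 9 non-hydrogen atoms is the largest member's size.

What is the starting molecule? It is a two-carbon chain bearing four amino groups and one hydroxyl group, and the two chain carbons, C3 and C7, are the carbons of the reaction.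

What stands at each reacting atom? C7 bears three amino groups, one of them the group of N5, and it has no hydrogen. C3 bears one hydrogen, one amino group and the hydroxyl group of O9, and it is the one stereocentre drawn. N5 and O9 are both hydroxyl or amino heads of neighbouring carbons: each is bonded to one chain carbon and has to end up on the other.

Which atoms make up the saddle point? There the reacting atoms form a ring of four atoms: C3, N5, C7 and O9.

What is new in the product? C7-O9 is a new bond, and C7 now bears two amino groups and a hydroxyl group. C3-N5 is the other new bond, and C3 now bears two amino groups and a hydrogen. The drawing of the product carries no stereo mark at C3.

One level throughout, B3LYP-D3(BJ)/def2-SVP, geometries and harmonic frequencies included; 298.15 K, an ideal gas at 1 atm; in this class one molecule passes through the saddle point; each barrier is taken from the minimum at the reactant end of the path. Zero-point energy, thermal enthalpy and entropy all change on the way up; the first two changes, and minus the temperature times the third, make the electronic barrier a free energy of activation. This step's barrier is 79.2 kcal/mol in electronic energy and 74.1 kcal/mol in free energy: a correction of -5.1 kcal/mol. The entropy term alone comes to -1.5 kcal/mol: a single molecule keeps its translation and nearly all its rotation on the way to the saddle point. In the 104 steps counted for this class the median correction is -4.1 kcal/mol, four in five from -5.5 kcal/mol to -2.4 kcal/mol; this step's correction lies inside that range. Taking 4.1 kcal/mol off the electronic barrier of each of these steps gave the one in free energy to within 1.7 kcal/mol in at least four cases in five: the margin to keep. 79.2 kcal/mol less 4.1 kcal/mol leaves 75.1 kcal/mol; computed: 74.1 kcal/mol; the gap, 1.0 kcal/mol, lies inside the margin.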